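Which of the two new bonds gets going ahead of the other when this ring closes? I start from the drawing: `c1csc([C:1]#[N+:5][O-:4])c1.Cl[CH:3]=[CH2:8]>>Cl[C@H:3]1[O:4][N:5]=[C:1](c2cccs2)[CH2:8]1`. The step drawn here, read from left to right, is a 1,3-dipolar cycloaddition of a nitrile oxide to an alkene. Partner A is `[O-:4][N+:5]#[C:1]c1cccs1`, which bears C1, O4 and N5, and partner B is `[CH2:8]=[CH:3]Cl`, which bears C3 and C8.

I read the atoms. C1 carries the thiophene ring and is triply bonded to N5, and N5 carries O4. C3 carries the chlorine and is double bonded to C8, a methylene end. Two bonds form: C1-C8 and O4-C3. C1-N5 goes from a triple bond to a double bond. C8-C3 drops to a single bond. The product ring has five atoms: C1, N5, O4, C3 and C8. The chlorine stays on C3, so C3 ends up bonded to both chlorine and O4.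

Now I go to the saddle point. How long are the new contacts there? The optimised structure has 2.17 Å for C1-C8 and 2.39 Å for O4-C3 at the transition state. The finished ring has a C1-C8 distance of 1.51 Å at the product end of the path and an O4-C3 distance of 1.40 Å.

How far has each bond come? I fix my yardstick: charges are IAO charges and bond orders are Wiberg bond orders in the IAO basis, at B3LYP-D3(BJ)/def2-SVP. C1-C8 has made 32% of its change in bond order at the transition state, and O4-C3 has made 20% of its change in bond order. The two forming bonds have made 26% of their change in bond order on average, and the transition state is early.

That brings me back to my opening question. As for the sequence, along the path C1-C8 changes before O4-C3. The path has a single stage. The saddle point carries a single imaginary frequency of 411i cm-1, and of the stretching of the two forming bonds in the imaginary mode, C1-C8 makes up 67%.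

How high is the climb? I settle the convention: unless the sentence names something else, read every energy as electronic energy at ωB97M-V/def2-TZVP on geometries from B3LYP-D3(BJ)/def2-SVP in the gas phase and every barrier as measured from the complex of the two partners. The calculation gives an 18.3 kcal/mol barrier at ωB97M-V/def2-TZVP//B3LYP-D3(BJ)/def2-SVP in the gas phase, in electronic energy, above the complex of the two partners.

Which partner gives electrons on the way up? Partner B has given up 0.04 e of charge at the transition state, and partner A has taken up 0.04 e of charge at the transition state. I check the orbitals too: the gap from the HOMO of partner A to the LUMO of partner B at B3LYP-D3(BJ)/def2-SVP, 6.1 eV, is larger than the gap from the HOMO of partner B to the LUMO of partner A at B3LYP-D3(BJ)/def2-SVP, 5.4 eV.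

What does bending each partner into shape cost? The electronic distortion energy of partner B at B3LYP-D3(BJ)/def2-SVP in the gas phase, 4.0 kcal/mol, is smaller than that of partner A, 18.6 kcal/mol.

Where does the step end? I land at a -49.8 kcal/mol reaction energy at ωB97M-V/def2-TZVP//B3LYP-D3(BJ)/def2-SVP in the gas phase, in electronic energy, between the minima at the two ends of the path.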